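Which bonds have to be made and broken in `CC[N-:7]/[N+:6](C)=[N:4]/C.CS[C:8]#[CH:3]>>CC[N:7]1[N:6](C)[N:4](C)[CH:3]=[C:8]1SC`?

The step drawn here, read from left to right, is a 1,3-dipolar cycloaddition of an azimine to an alkyne.

N4-C3 and N7-C8 are the two bonds that form, and no bond breaks. N4-N6, drawn double in the azimine, drops to a single bond. C3-C8, drawn triple in the alkyne, drops to a double bond.

What does the azimine bring to these bonds? It is an open chain of three nitrogens. N7 at one end carries an ethyl group and the formal negative charge. N6 in the middle carries a methyl group and the formal positive charge. N4 at the other end carries a methyl group.

What does the alkyne bring? C3 is its terminal carbon and bears a hydrogen. C8 bears a sulfur, and that sulfur bears a methyl group.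

What does the product look like? It is a ring of five atoms, in the order N7, N6, N4, C3, C8, and no atom in it has a formal charge as drawn.

Barriers are heights above the separated molecules; the structures are the gas-phase ones throughout, and a solvent model is laid on them in single-point calculations; all barriers rest on electronic energies from B3LYP-D3(BJ)/def2-SVP.

For this step a barrier of 18.3 kcal/mol in the gas phase stands beside one of 18.0 kcal/mol in a conductor-like polarizable continuum model of toluene; that makes a shift of -0.3 kcal/mol.

Looking at all 406 counted steps of this class, a median shift of +2.0 kcal/mol is found, and a span of +0.8 kcal/mol to +3.3 kcal/mol for eight of ten; this step, itself counted, lies below that span.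

For a further step that belongs to this class, the estimate of the barrier in the conductor-like model of toluene is the value in the gas phase plus 2.0 kcal/mol, plus or minus 1.3 kcal/mol, the span's greatest distance from the median; such a margin leaves the continuum model's own error aside; at 1.3 kcal/mol the margin is over half of the median's 2.0 kcal/mol: the rule says which way the barrier shifts rather than how far.

This step's barrier by the rule is 18.3 kcal/mol plus 2.0 kcal/mol, which is 20.3 kcal/mol, while the conductor-like model of toluene gives 18.0 kcal/mol, and that leaves 2.3 kcal/mol, outside the margin; the barrier in the gas phase, left as it is, lies 0.3 kcal/mol from the value computed in the conductor-like model of toluene: nearer than the rule's estimate.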